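`c1cc(NC(=O)c2c(C)cccc2)c2c(cccc2)c1S(=O)(=O)[NH:3][CH:5]1[CH2:4][CH2:6][N:8]([CH2:2][CH2:7]1)[C:9](N(C)C)=[O:1]`

We begin with what stays put: the naphthalene with its methylbenzoyl amide, the sulfonyl link to N3 and the dimethylamino carbonyl on N8 are the same groups on both sides of the step. On the board we draw the whole molecule: `c1cc(NC(=O)c2c(C)cccc2)c2c(cccc2)c1S(=O)(=O)[NH:3][CH:5]1[CH2:4][CH2:6][N:8]([CH2:2][CH2:7]1)[C:9](N(C)C)=[O:1]`

No bond forms or breaks: this is a piperidine ring leaving its chair. We read the moving part as the ring itself, C7-C2-N8-C6-C4-C5, closed by the bond from C5 back to C7. OrbMol v2 (a neural network potential) gave both energies and geometries. The chair is the one in which N3 on C5 is axial.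

The forecaster began at N8, where the urea-type carbonyl held the nitrogen almost flat and conjugated with C9, and reasoned that this softened the torsions around N8 compared with a plain cyclohexane ring. That end of the ring needed less twisting to pass the crossing point, so the forecaster took the familiar carbocyclic barrier and shaved it a little. The forecaster then judged that the start was not the best chair, with the sulfonamide on C5 suffering gauche contacts with the axial hydrogens on C2 and C6. Much of that strain was thought to be released as the ring twisted and the group moved toward an isoclinal position, which lowered both the barrier and the end energy relative to the start. The dimethylamino part was expected to change little, and the naphthalene amide portion was taken as a distant spectator. In the twist-boat, the forecaster reasoned, C5 and N8 came closer across the ring, and the hydrogen on N3 might gain a weak electrostatic contact with O1 that stabilised the end form a little further.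

Now we put that forecast against the calculation, and we follow the ring first. The ring begins as a chair and finishes as a twist-boat. The ring's puckering amplitude is 0.57 Å in the chair, 0.57 Å in the transition state and 0.78 Å in the twist-boat. In the chair the sum of the three bond angles at N8 is about 345°, at the saddle point 344°, in the twist-boat about 350°. The departure from flat about N8-C9 is about 50° at the saddle.

We turn to the energies. The scale is gas-phase electronic energy, from the starting minimum. The step carries a barrier of 11.1 kcal/mol. The barrier is that of a single starting conformer. For the barrier the forecast was 9.0 kcal/mol, 2.1 kcal/mol too low. The step ends 4.3 kcal/mol above its start, which leaves a barrier of 6.8 kcal/mol for the way back. The guess for end minus start, 3.5 kcal/mol, came out 0.8 kcal/mol too low. The potential approximates ωB97M-V with def2-TZVPD. A chair with an axial group need not be the lower of the ring's two chairs. This is the first leg of a ring inversion; the way on to the other chair was not computed.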